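I take the drawing as it stands: `C(=C)CONC(=O)C1C[C@@H]([NH2+:10][C@@:11](Oc2ccccc2)(OC(C)(C)C)[O-:4])CC=1.c1ccc[c:2]([nH:1]1)=[O:5]>>O=C(C1=CC[C@@H](C1)[NH:10][C@@:11](OC(C)(C)C)([OH:4])Oc1ccccc1)NOCC=C.[OH:5][c:2]1[n:1]cccc1`.

The forecaster thought about the charges straight away: in the gas phase nothing would stabilise them.

I read the drawing for myself. The substrate carries a positive charge on N10 and a negative charge on O4. N10 bears H10 and one other hydrogen, and it is bonded to C11 and to a five-membered ring. C11 carries O4, a phenoxy oxygen and a tert-butoxy oxygen. That ring also carries an amide with an allyloxy group on its nitrogen, and the drawing leaves that group untouched. The pyridone ring has six atoms, N1 and C2 among them. In the pyridone H1 sits on N1, and O5 is double-bonded to C2. On the right O4 bears the former H1 and O5 bears the former H10. N1 has lost its hydrogen, and the ring now bears a hydroxyl group on C2. Two bonds form, O4-H1 and H10-O5. Two break, N10-H10 and N1-H1.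

The drawing shows a proton relay via 2-pyridone that turns a zwitterionic tetrahedral adduct into the neutral form.

The forecaster judged the oxyanion at O4 very high in energy and strongly basic. The forecaster judged the ammonium at N10 strongly acidic. The forecaster reasoned that neutralising both charges should release energy, even after paying for the tautomer change. The forecaster pictured the pyridone in a snug cyclic arrangement, with short contacts from H1 to O4 and from H10 to O5. The forecaster reasoned that little reorganisation would be needed. The forecaster concluded that the barrier should stay down. The forecaster argued that O4 would be the strongest driving partner. H1 should then be largely transferred to O4 in the transition structure. H10 would sit closer to N10 or in flight, with a longer contact to O5. The forecaster reasoned that losing H1 would make O5 basic enough to pull H10.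

Now I turn to the calculation. Gas-phase electronic energy is meant, measured from the minimum on the reactant side; at the reactant end the molecules lie together as a single complex. Both geometries and energies were taken from OrbMol v2, a neural network potential.

For the whole step I note a reaction energy that comes to -2.6 kcal/mol from the first minimum to the last, with the products together as one complex. The climb comes out as a 5.3 kcal/mol barrier. The blind forecast of 3.0 kcal/mol for the barrier came out 2.3 kcal/mol too low. Only one starting conformer and arrangement of the partners was followed.

Now the bonds, one picture at a time. The reactant has an N10-H10 length of 1.05 Å in the path's first minimum and N1-H1 at 1.05 Å at the path's start. The product has O4-H1 measuring 1.00 Å at the product end of the path and H10-O5 at 1.00 Å at the end of the path. Next I take the two bonds that break, at the transition state. N10-H10 in the transition structure, 1.33 Å, is longer than N1-H1, 1.16 Å.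

How far has each bond changed? The bond orders are Wiberg's, taken from GFN2-xTB. The bonds that break show a bond order of 0.39 for N10-H10 at the saddle point and a bond order of 0.59 for N1-H1. The new bonds show a bond order of 0.30 for O4-H1 and a bond order of 0.47 for H10-O5. Two carbon-oxygen bonds belong here too, with a bond order of 1.17 for C11-O4 and a bond order of 1.31 for O5-C2.

I finish with the lengths of the new bonds. The saddle point has O4-H1 of length 1.34 Å in the transition state. The forecast of 1.18 Å for O4-H1 was 0.16 Å too short. On the pyridone side, the same picture has an H10-O5 length of 1.18 Å at the transition state. The forecast of 1.40 Å for H10-O5 lay 0.22 Å too long. The potential was built to copy ωB97M-V with def2-TZVPD. To match DFT on like steps, the energy of the saddle point was lowered by three tenths of a kcal/mol. Zero-point energy is not part of the electronic energies, while a hydrogen moves in this step.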